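Let us begin with what is drawn on the board: `[O:3]=[c:4]1c2c(csc2nc[nH:2]1)[C@H]1CN(CC1)C(=O)C.C[OH:8]>>[OH:3][c:4]1[n:2]cnc2scc(c21)[C@@H]1CCN(C(=O)C)C1.C[OH:8]`. On the left stands the substrate, a thiophene ring fused to a six-membered ring, with a five-membered ring bearing an acetyl group attached to the thiophene. None of the named atoms lies in the acetyl group or in the thiophene ring. In the substrate N2 bears H2, and its neighbour C4 carries O3 as a carbonyl group. Beside it we have the methanol, whose O8 bears H8. Now we look across the arrow. In the product O3 carries the former H8 as a hydroxyl group on C4, and N2 bears no hydrogen. The methanol on the right has O8 again, this time bonded to H2. We can read the changes straight off the drawing: O3-H8 and H2-O8 form, while N2-H2 and H8-O8 break.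

The change drawn is a proton shift from a nitrogen to the oxygen of the carbonyl group beside it, with methanol carrying the proton.

The forecaster was given the drawings, the bonds that change, the method and what was asked, but no number. The forecaster reasoned that methanol would bridge N2-H2 and the carbonyl O3, with both protons moving in one concerted event. It reasoned that a bare shift without methanol would cost far more. The forecaster thought that the remaining cost would lie in awkward angles at the contacts and in the stretching of two bonds to hydrogen. The forecaster judged the barrier from similar alcohol-assisted shifts in aromatic ring amides. At the saddle point both protons should sit between their neighbours, though unevenly. The forecaster reasoned that N2-H2 would be the more acidic donor and methanol a good acceptor, so H2 should lie well towards O8. H8 should also have moved substantially towards O3. That should leave H8-O8 somewhat longer than the newly forming bond.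

Let us now turn to the energies.

The neural network potential OrbMol v2 yielded the geometries and energies. The potential mimics ωB97M-V/def2-TZVPD. A small network taught on like steps at the potential's target DFT level adjusted the electronic energies and left the geometries unchanged.

For everything that comes now, barriers count from the two partners' complex, as gas-phase electronic energy. We take the step as a whole before its summit, and here we write down a 4.0 kcal/mol reaction energy between the minima at either end, with the products still together as one complex.

How high is the summit? The calculation gives an activation barrier of 16.0 kcal/mol. The blind forecast of 15.0 kcal/mol for the barrier lay 1.0 kcal/mol too low. Just one starting conformer and arrangement of the partners was followed.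

What do the bonds around the two moving hydrogens look like up there? We need one definition on the board: Wiberg bond orders come from GFN2-xTB. Around H2 we have N2-H2 with a bond order of 0.38 at the saddle and H2-O8 with a bond order of 0.49. Around H8 the computed structure has H8-O8 with a bond order of 0.46 and O3-H8 with a bond order of 0.37. The carbonyl bond appears as C4-O3 with a bond order of 1.36.

Let us put up the distances next, beginning with the two bonds on the ring side. For the nitrogen we write an N2-H2 distance of 1.02 Å at the reactant end of the path beside N2-H2 measuring 1.32 Å in the transition state. For the carbonyl oxygen we write an O3-H8 distance of 0.99 Å at the product end beside O3-H8 at 1.25 Å at the saddle point.

Then come the two bonds at the methanol oxygen. The bond that O8 makes to H2 gives H2-O8 measuring 0.98 Å at the path's end and an H2-O8 distance of 1.18 Å in the transition structure. The guess of 1.20 Å for H2-O8 came out 0.02 Å too long.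

The bond that O8 gives up to H8 remains. Here we have an H8-O8 distance of 0.98 Å at the reactant end and an H8-O8 distance of 1.18 Å in the transition structure. The guess of 1.27 Å for H8-O8 came out 0.09 Å too long. The forecast that H8-O8 would be longer than the newly forming bond did not hold: at the saddle it is shorter than O3-H8 and about as long as H2-O8. Zero-point energy is left out of the electronic energies, while a hydrogen moves in this step.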